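`CC[N:2]=[N+:3]=[N-:8].COC(=O)CC[C:7]#[CH:4]>>CC[n:2]1[n:3][n:8][cH:4][c:7]1CCC(=O)OC`

`CC[N:2]=[N+:3]=[N-:8].c1ccc(C[C:7]#[CH:4])nc1>>CC[n:2]1[n:3][n:8][cH:4][c:7]1Cc1ccccn1`

Read from left to right, both reactions drawn here are of one class: each is a 1,3-dipolar cycloaddition of an azide to an alkyne.

One group is changed between the two alkynes: the (methoxycarbonyl)methyl member carries a (methoxycarbonyl)methyl group where the 2-pyridyl member carries a 2-pyridyl ring. Everything else in the drawings is shared. The azide in both is ethyl azide, with the ethyl group on N2, N3 in the middle of the chain of nitrogens and N8 at its end. Both alkynes are terminal: C4 bears the hydrogen and C7 bears a methylene carbon. The changed group hangs on that methylene, one carbon removed from C7, and no reacting atom carries it directly. In the (methoxycarbonyl)methyl member it ends in a methyl ester; in the 2-pyridyl member the methylene is joined to the ring carbon next to the pyridine nitrogen. In both reactions two new bonds form, N2-C7 and N8-C4, and no bond breaks as drawn. N2-N3 drops to a single bond, and the triple bond C7-C4 becomes a double bond. Each product is a triazole, a five-membered ring of three nitrogens and two carbons. N2 keeps the ethyl group, C7 keeps the side chain, and C4 keeps its hydrogen.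

The zero of both barriers is the separated molecules; both kinds of energy rest on the geometries computed at B3LYP-D3(BJ)/def2-SVP, and the harmonic frequencies are computed there too; no lower barrier is named where the two lie within 1.0 kcal/mol; the level and the medium stay the same throughout: B3LYP-D3(BJ)/def2-SVP, in the gas phase; a zero-point-corrected energy holds the electronic energy and the zero-point energy of the harmonic vibrations.

For the (methoxycarbonyl)methyl member the barrier in electronic energy is 12.6 kcal/mol, for the 2-pyridyl member it is 10.9 kcal/mol, a gap of 1.7 kcal/mol with the 2-pyridyl member as the lower.

The (methoxycarbonyl)methyl member comes to a barrier of 13.7 kcal/mol in the zero-point-corrected energy, the 2-pyridyl member to one of 11.8 kcal/mol: the 2-pyridyl member has the lower one, by 1.9 kcal/mol.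

The (methoxycarbonyl)methyl member's barrier moves by +1.1 kcal/mol from electronic energy to the zero-point-corrected energy, the 2-pyridyl member's by +0.9 kcal/mol; the gap between the two, counted as the 2-pyridyl member's barrier less the (methoxycarbonyl)methyl member's, changes from -1.7 kcal/mol to -1.9 kcal/mol, by 0.2 kcal/mol.

Over 420 counted pairs, made of 327 reactions of this class, 0.7 kcal/mol is the median size of a barrier's move and 0.1 kcal/mol that of a gap's; eight of ten gaps move by 0.2 kcal/mol or less; 226 of the pairs have a gap that is called in electronic energy: in the zero-point-corrected energy the order is kept in 208 of these, turned round in none and too close to call in 18; this pair is among those counted.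

If a further pair of this class is in question, the gap in electronic energy stands for the gap in the zero-point-corrected energy, give or take 0.2 kcal/mol in eight cases of ten; a barrier by itself moves by 0.7 kcal/mol in the median, at least twice as far as a gap (0.1 kcal/mol); the 0.2 kcal/mol comes from the spread of the gaps' moves and holds nothing of the error of the harmonic treatment.

With 0.2 kcal/mol, the move of this pair's gap lies within the 0.2 kcal/mol that eight of ten keep; the pair's order holds: the 2-pyridyl member has the lower barrier in electronic energy and in the zero-point-corrected energy.

How often such an estimate holds was counted on some computed cases of the class; for further cases it may hold less often.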